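`CS[C:4](=[S:2])[O:7][C:1]1([CH:3](F)F)CCCC1`

The question is how high the barrier of this step stands, and what the word barrier means once a kind of energy is chosen. C1 is bonded to O7 and to C3, carries no hydrogen and belongs to a five-membered carbon ring. C3 carries two fluorines and the hydrogen H3. O7 links C1 to C4, and C4 bears the thiocarbonyl sulfur S2 and a methylthio group.

The step as drawn is `CS[C:4](=[S:2])[O:7][C:1]1([CH:3](F)F)CCCC1>>CS[C:4]([SH:2])=[O:7].F[C:3](F)=[C:1]1CCCC1`.

The step drawn here, read from left to right, is a Chugaev elimination.

H3-S2 forms, while H3-C3 and C1-O7 break. C3-C1 rises to a double bond, O7-C4 rises to a double bond, and C4-S2 drops to a single bond. The atoms S2, H3, C3, C1, O7 and C4 form a ring of six atoms in the transition state.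

The forecaster reasoned that the tertiary centre C1 should build positive charge easily and lower the barrier. The forecaster expected the fluorines on C3 to weaken the forming double bond and to push the barrier back up. For the overall energy, the forecaster reasoned that the new carbonyl and the new sulfur-hydrogen bond should nearly balance the lost carbon-oxygen and carbon-hydrogen bonds. The forecaster concluded that the fluorinated alkene should tip the reaction energy to the uphill side.

Unless something else is named, an energy here is an electronic energy at ωB97M-V/def2-TZVP on geometries from B3LYP-D3(BJ)/def2-SVP in the gas phase and a barrier is counted from the reactant at its lowest located minimum. The calculation finds a 47.2 kcal/mol barrier above the reactant at its lowest located minimum, in electronic energy at ωB97M-V/def2-TZVP//B3LYP-D3(BJ)/def2-SVP in the gas phase. On the height of the climb, the blind forecast of 38.0 kcal/mol for the barrier in electronic energy above the reactant at its lowest located minimum at ωB97M-V/def2-TZVP//B3LYP-D3(BJ)/def2-SVP in the gas phase lies 9.2 kcal/mol under the calculated value.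

Zero-point energy is the vibrational energy that a molecule keeps even in its lowest vibrational state. With this term the saddle point stands at a 42.9 kcal/mol barrier above the reactant at its lowest located minimum, in electronic energy with zero-point energy at ωB97M-V/def2-TZVP//B3LYP-D3(BJ)/def2-SVP in the gas phase. Enthalpy brings a 42.9 kcal/mol barrier above the reactant at its lowest located minimum, in enthalpy at ωB97M-V/def2-TZVP//B3LYP-D3(BJ)/def2-SVP in the gas phase. Turning to free energy, the computed value is a 43.0 kcal/mol barrier above the reactant at its lowest located minimum, in free energy (harmonic, 1 atm) at ωB97M-V/def2-TZVP//B3LYP-D3(BJ)/def2-SVP in the gas phase. A change of standard state gives a 43.0 kcal/mol barrier above the reactant at its lowest located minimum, in free energy (harmonic, 1 M) at ωB97M-V/def2-TZVP//B3LYP-D3(BJ)/def2-SVP in the gas phase. The treatment of the low modes comes next, with a 42.8 kcal/mol barrier above the reactant at its lowest located minimum, in free energy (low modes after Grimme, 1 atm) at ωB97M-V/def2-TZVP//B3LYP-D3(BJ)/def2-SVP in the gas phase. The same change of standard state, made once more, gives a 42.8 kcal/mol barrier above the reactant at its lowest located minimum, in free energy (low modes after Grimme, 1 M) at ωB97M-V/def2-TZVP//B3LYP-D3(BJ)/def2-SVP in the gas phase.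

Where does the step lead? The path has a reaction energy of 10.4 kcal/mol between the minima at the two ends of the path, in electronic energy at ωB97M-V/def2-TZVP//B3LYP-D3(BJ)/def2-SVP in the gas phase. The geometry method gives a reaction energy of 8.1 kcal/mol between the minima at the two ends of the path, in electronic energy at B3LYP-D3(BJ)/def2-SVP in the gas phase. The products, once apart, show a reaction energy of 14.5 kcal/mol between the separate, relaxed molecules of the two sides, in electronic energy at ωB97M-V/def2-TZVP//B3LYP-D3(BJ)/def2-SVP in the gas phase. The blind forecast of 6.0 kcal/mol for the reaction energy in electronic energy between the separate, relaxed molecules of the two sides at ωB97M-V/def2-TZVP//B3LYP-D3(BJ)/def2-SVP in the gas phase lies 8.5 kcal/mol under the calculated value.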